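`C[C:6]#[N+:7][CH-:4]/[CH:10]=[C:3](/Cc1ccccc1)[CH3:5]`

Which groups sit on or next to the reacting atoms? C6 bears a methyl group and is triply bonded to N7, the atom with the formal positive charge. C5 is itself a methyl group bonded to C3, and C3 also bears a benzyl group.

What links these two ends? The reaction as drawn is `C[C:6]#[N+:7][CH-:4]/[CH:10]=[C:3](/Cc1ccccc1)[CH3:5]>>C/[CH:6]=[N:7]/[CH:4]=[CH:10]\[C:3](Cc1ccccc1)=[CH2:5]`. Between the ends stand N7, C4 and C10: C4 bears one hydrogen and the formal negative charge and is bonded to N7 and to C10, and C10 is doubly bonded to C3.

As drawn, from left to right, this step is a [1,6] shift of hydrogen from a methyl group, cis to the dipole on the far carbon of the vinyl group, to the nitrile carbon of a C-vinyl nitrile ylide, giving a 2-azatriene.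

Which bonds change? H5-C5 breaks and H5-C6 forms. C5-C3 rises to a double bond, C10-C4 rises to a double bond, and C3-C10 drops to a single bond.

What is new in the product? C6 bears the former H5 and its methyl group, with a double bond to N7. C5 is a methylene end on C3. The molecule carries no formal charge.

The two barriers told here count from the reactant at its lowest located minimum; in this class one molecule passes through the saddle point; all at B3LYP-D3(BJ)/def2-SVP in the gas phase, the geometries and harmonic frequencies too. To the electronic barrier is added the change in zero-point energy, the energy that a molecule's vibrations keep even at absolute zero.

With zero-point energy the barrier of this step reads 10.2 kcal/mol, in electronic energy 12.1 kcal/mol: they differ by the correction, -1.9 kcal/mol.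

Four in five corrections among 166 counted steps of this class fall between -2.5 kcal/mol and -2.0 kcal/mol; the median is -2.2 kcal/mol; the step told here lies over that range.

The electronic barrier of a further step, lowered by 2.2 kcal/mol, estimates the barrier with zero-point energy; the margin, 0.3 kcal/mol, was enough for at least four in five counted steps.

For this step the median correction gives 9.9 kcal/mol, the computed barrier 10.2 kcal/mol: a gap of 0.3 kcal/mol, inside the margin; the margin is the longer of that range's two sides from the median, so a step beyond the end nearer the median can still lie inside it.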